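Bonds to make and break in `N#C[C:8]([CH:1]=[CH2:2])=[CH2:6].C[C:9](c1ccccc1)=[S:3]>>C[C@@:9]1(c2ccccc2)[CH2:2][CH:1]=[C:8](C#N)[CH2:6][S:3]1`: C2-C9 forms and C6-S3 forms, two new bonds in all. The rest is rearrangement: C2-C1, C8-C6 and C9-S3 each drop to a single bond, while C1-C8 rises to a double bond. Reading the drawn product, the ring holds S3, C6, C8, C1, C2 and C9, six atoms, with the cyano group on C8 and both the methyl and phenyl groups on C9. The step drawn here, read from left to right, is a hetero-Diels-Alder reaction of a diene with a thiocarbonyl compound. The transition state here is the exo one.

So what do I write down as its barrier? Which kind of energy, which zero, which level, which medium? How far apart do those choices put one saddle point?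

Fixing the convention for these notes: unless something else is named, barriers are counted from the separated molecules and given in electronic energy, in the gas phase, at ωB97M-V/def2-TZVP//B3LYP-D3(BJ)/def2-SVP. On that footing, the calculation gives a 13.2 kcal/mol barrier in electronic energy above the separated molecules at ωB97M-V/def2-TZVP//B3LYP-D3(BJ)/def2-SVP in the gas phase.

Now the kinds of energy, one at a time, for this same saddle point. Zero-point energy comes in with a 14.2 kcal/mol barrier in electronic energy with zero-point energy above the separated molecules at ωB97M-V/def2-TZVP//B3LYP-D3(BJ)/def2-SVP in the gas phase. Seen as a shift, the barrier, counted from the separated molecules, moves by 1.0 kcal/mol when electronic energy with zero-point energy takes the place of electronic energy at B3LYP-D3(BJ)/def2-SVP in the gas phase: the two values count as about the same.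

The enthalpy of activation is the enthalpy difference between the transition state and the reactants: electronic energy plus zero-point energy, thermal energy and the pressure-volume term. Its value for this step is a 13.8 kcal/mol barrier in enthalpy above the separated molecules at ωB97M-V/def2-TZVP//B3LYP-D3(BJ)/def2-SVP in the gas phase. As a shift, the barrier, counted from the separated molecules, moves by 0.6 kcal/mol when enthalpy takes the place of electronic energy at B3LYP-D3(BJ)/def2-SVP in the gas phase: the two values count as about the same.

Free energy comes next, with a 27.6 kcal/mol barrier in free energy (harmonic, 1 atm) above the separated molecules at ωB97M-V/def2-TZVP//B3LYP-D3(BJ)/def2-SVP in the gas phase. Written as a shift, the barrier, counted from the separated molecules, rises by 14.4 kcal/mol when free energy (harmonic, 1 atm) takes the place of electronic energy at B3LYP-D3(BJ)/def2-SVP in the gas phase. Swapping the treatment of the low modes gives a 28.3 kcal/mol barrier in free energy (low modes after Grimme, 1 atm) above the separated molecules at ωB97M-V/def2-TZVP//B3LYP-D3(BJ)/def2-SVP in the gas phase. The other standard state gives a 25.7 kcal/mol barrier in free energy (harmonic, 1 M) above the separated molecules at ωB97M-V/def2-TZVP//B3LYP-D3(BJ)/def2-SVP in the gas phase. With both changes made, the calculation lands on a 26.4 kcal/mol barrier in free energy (low modes after Grimme, 1 M) above the separated molecules at ωB97M-V/def2-TZVP//B3LYP-D3(BJ)/def2-SVP in the gas phase. For that last kind, the barrier, counted from the separated molecules, rises by 13.2 kcal/mol when free energy (low modes after Grimme, 1 M) takes the place of electronic energy at B3LYP-D3(BJ)/def2-SVP in the gas phase.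

Now freeze the structures and vary the method. Side by side, one set of structures, the saddle point and the minima on both sides as optimised at B3LYP-D3(BJ)/def2-SVP, gives a barrier in electronic energy above the separated molecules in the gas phase of 5.1 kcal/mol at B3LYP-D3(BJ)/def2-SVP, 16.7 kcal/mol at B3LYP/6-31G(d), 7.4 kcal/mol at B3LYP-D3(BJ)/def2-TZVP, 10.7 kcal/mol at M06-2X/6-31G(d) and 13.2 kcal/mol at ωB97M-V/def2-TZVP. Counted as shifts, in electronic energy in the gas phase, the change from B3LYP-D3(BJ)/def2-SVP to B3LYP-D3(BJ)/def2-TZVP//B3LYP-D3(BJ)/def2-SVP raises the barrier, counted from the separated molecules, by 2.3 kcal/mol. Likewise, in electronic energy in the gas phase, the change from B3LYP-D3(BJ)/def2-SVP to M06-2X/6-31G(d)//B3LYP-D3(BJ)/def2-SVP raises the barrier, counted from the separated molecules, by 5.6 kcal/mol. And in electronic energy in the gas phase, the change from B3LYP-D3(BJ)/def2-SVP to B3LYP/6-31G(d)//B3LYP-D3(BJ)/def2-SVP raises the barrier, counted from the separated molecules, by 11.6 kcal/mol.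

Solvent comes in last, two models for each of two solvents. For the first, going from the gas phase to a conductor-like polarizable continuum model of acetonitrile at B3LYP-D3(BJ)/def2-SVP, in electronic energy, moves the barrier, counted from the separated molecules, by 0.5 kcal/mol: the two values count as about the same. Its second model: going from the gas phase to the SMD (solvation model based on density) continuum model of acetonitrile at B3LYP-D3(BJ)/def2-SVP, in electronic energy, moves the barrier, counted from the separated molecules, by 0.4 kcal/mol: the two values count as about the same. Then the other solvent: going from the gas phase to a conductor-like polarizable continuum model of toluene at B3LYP-D3(BJ)/def2-SVP, in electronic energy, moves the barrier, counted from the separated molecules, by 0.3 kcal/mol: the two values count as about the same. Once more with its second model, going from the gas phase to the SMD (solvation model based on density) continuum model of toluene at B3LYP-D3(BJ)/def2-SVP, in electronic energy, moves the barrier, counted from the separated molecules, by 0.8 kcal/mol: the two values count as about the same.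

Where does the step lead? The path ends with a -32.7 kcal/mol reaction energy in electronic energy between the minima at the two ends of the path at ωB97M-V/def2-TZVP//B3LYP-D3(BJ)/def2-SVP in the gas phase. It also ends with a -28.0 kcal/mol reaction energy in electronic energy between the minima at the two ends of the path at B3LYP-D3(BJ)/def2-SVP in the gas phase.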